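A: Begin with what the forecaster could see: the structures, the bonds that change, the level, the medium and what was asked. It saw no number from the calculation.

B: Then show me the structures.

A: The step as drawn is `OC[C:2](CCCC/[CH:4]=[CH:8]/[CH:9]=[CH2:5])=[CH2:3]>>OC[C@:2]12CCCC[C@H:4]1[CH:8]=[CH:9][CH2:5][CH2:3]2`. The open chain carries a hydroxymethyl group on C2, and C2 is one carbon of the alkene C3-C2. Four methylene groups link C2 to C4, and C4, C8, C9 and C5 make up the diene.

A: The step drawn here, read from left to right, is an intramolecular Diels-Alder reaction.

B: Which bonds change as drawn?

A: Two bonds form, C5-C3 and C4-C2. C9-C8 rises to a double bond. C5-C9 drops to a single bond, and so do C8-C4 and C3-C2. The product has two six-membered rings that share one bond.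

B: What did the forecaster make of the alkene?

A: The forecaster reasoned that the hydroxymethyl group would perturb the alkene only weakly. It expected the alkene to bring no activation to the step.

B: And the height of the barrier?

A: The forecaster reasoned that the barrier would sit in the range of thermally driven ring closures of plain hydrocarbons. It expected the need to fold the tether to raise that barrier somewhat. It expected a further rise because C2 would become a quaternary center.

B: Would the two new bonds grow evenly?

A: The forecaster thought they would develop unequally. It expected C4-C2 to be the longer distance at the saddle point because that bond would join the substituted diene end to the disubstituted alkene carbon. It expected C5-C3 to be the shorter distance because two methylene ends would meet there.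

B: And the look of the saddle point as a whole?

A: The forecaster expected both distances to stay longer than the final single bonds. It judged that the breaking pi bonds would be only partly weakened. It concluded that the transition state would be early.

B: Over to the calculation. How high is the climb?

A: What follows is electronic energy at M06-2X/def2-TZVP on geometries from B3LYP-D3(BJ)/def2-SVP in the gas phase, with each barrier counted from the minimum at the reactant end of the path, wherever nothing else is named. The calculation gives a barrier of 29.0 kcal/mol at M06-2X/def2-TZVP//B3LYP-D3(BJ)/def2-SVP in the gas phase, in electronic energy, above the minimum at the reactant end of the path. The blind forecast of 27.0 kcal/mol for the barrier in electronic energy above the minimum at the reactant end of the path at M06-2X/def2-TZVP//B3LYP-D3(BJ)/def2-SVP in the gas phase turned out 2.0 kcal/mol too low, which counts as a hit.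

B: And the energy balance of the whole step?

A: The step comes with a reaction energy of -39.0 kcal/mol at M06-2X/def2-TZVP//B3LYP-D3(BJ)/def2-SVP in the gas phase, in electronic energy, between the minima at the two ends of the path.

B: What kind of path leads there?

A: The saddle point has a single imaginary frequency of 493i cm-1, and the path runs in one stage. The ring fusion there is cis.

B: Take the forming bonds one at a time, with the two methylene ends to begin with.

A: The computed structures have C5-C3 at 1.53 Å at the product end of the path and C5-C3 at 2.11 Å at the transition state. The forecast of 2.15 Å for C5-C3 turned out 0.04 Å too long, which counts as a hit.

B: Now the bond at the substituted carbons.

A: Here the computed structures have C4-C2 at 1.56 Å at the product end of the path and C4-C2 at 2.44 Å at the transition state. The forecast of 2.40 Å for C4-C2 turned out 0.04 Å too short, which counts as a hit.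

B: How is the motion at the saddle point shared out?

A: Of the stretching of the two forming bonds in the imaginary mode, C5-C3 makes up 65%.

B: What about charges and bond orders?

A: The charges are IAO charges and the bond orders are of Wiberg's kind, in the IAO basis, at B3LYP-D3(BJ)/def2-SVP. The diene terminus has C5 with a charge of -0.29 e at the reactant end of the path and C5 with a charge of -0.24 e at the transition state. The alkene terminus has C3 with a charge of -0.31 e at the reactant end of the path and C3 with a charge of -0.26 e at the transition state.

B: And the bonds of the diene chain?

A: Along that chain the saddle point has a C5-C9 bond order of 1.45, a C9-C8 bond order of 1.38 and a C8-C4 bond order of 1.52. The alkene part has a C3-C2 bond order of 1.47.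

B: And the forming bonds, by the same measure?

A: The bond order of C5-C3 at the transition state, 0.45, is larger than that of C4-C2, 0.29. C5-C3 has made 44% of its change in bond order at the transition state, and C4-C2 has made 30% of its change in bond order. On average the two forming bonds stand at 37% of their change in bond order. On the position of the saddle point along the path, the blind forecast that the transition state would be early holds: the saddle point is early.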